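`CC[C:7](C)=[C:2]=O.COC(C)=[C:8]=[O:1]`

The bonds to be made and broken lie among C7, C2, C8 and O1 in the reaction `CC[C:7](C)=[C:2]=O.COC(C)=[C:8]=[O:1]>>CC[C@:7]1(C)[C:2](=O)[O:1]/[C:8]1=C(\C)OC`. The step drawn here, read from left to right, is a [2+2] cycloaddition of two ketenes to a 4-alkylidene beta-lactone (the diketene type). On the left, `CC[C:7](C)=[C:2]=O` is a ketene in which C7 carries an ethyl and a methyl group and is double-bonded to C2, and C2 carries a doubly bonded oxygen that bears no label. Its partner `COC(C)=[C:8]=[O:1]` is a ketene with an unlabelled carbon that carries a methoxy and a methyl group and is double-bonded to C8, and C8 is double-bonded to O1. On the right stands `CC[C@:7]1(C)[C:2](=O)[O:1]/[C:8]1=C(\C)OC`, a single molecule with a four-membered ring of three carbons and one oxygen. Two new bonds close that ring: C7-C8 forms and C2-O1 forms, each between an atom of one ketene and an atom of the other. C7-C2 drops to a single bond, and C8-O1 drops to a single bond. In the product, C7 carries four different substituents: the ethyl group, the methyl group, C2 and C8. The drawing fixes its configuration. C2 is the carbonyl carbon of the lactone. C8 is double-bonded, outside the ring, to the carbon with the methyl and methoxy groups, and the drawing fixes the geometry of that double bond. Only the level of the energy changes: the geometries are those of B3LYP-D3(BJ)/def2-SVP; reaction energies are differences between the separate, relaxed molecules of the two sides; electronic energies in the gas phase are used throughout. This step's reaction energy reads -42.2 kcal/mol at M06-2X/def2-TZVP and -44.5 kcal/mol at ωB97M-V/def2-TZVP: a shift of -2.3 kcal/mol. In this class, with 134 steps counted, shifts run from -2.5 kcal/mol to -1.3 kcal/mol in eight cases of ten, with a median of -1.9 kcal/mol; not among those counted, this step lies inside that span. With a further step of this class in hand, its reaction energy at M06-2X/def2-TZVP less 1.9 kcal/mol stands for the one at ωB97M-V/def2-TZVP; the margin is 0.6 kcal/mol, that span's farthest reach from its median; the margin is on the shift between the two levels alone, not on how accurate either level is. On this step: -42.2 kcal/mol less 1.9 kcal/mol gives -44.1 kcal/mol; the calculation at ωB97M-V/def2-TZVP has -44.5 kcal/mol, a gap of 0.4 kcal/mol, inside the margin.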